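Notes to self on the cycloaddition of `N#C[C:6]#[N+:8][O-:5]` with `COC(=O)[C:3]1=[CH:9]CCC1=O`. Start with what hangs on the reacting atoms. In the nitrile oxide, C6 carries a cyano group and is triply bonded to N8, which bears the formal positive charge; O5 is the terminal oxygen with the formal negative charge. In the enone, C3 and C9 are the two alkene carbons inside a five-membered carbocycle. C3 has no hydrogen: it carries the methyl ester group and sits next to the ring ketone. C9 has one hydrogen and a ring methylene as its neighbour.

The product is `COC(=O)[C@@:3]12C(=O)CC[C@@H:9]1[C:6](C#N)=[N:8][O:5]2`. Reading it against the starting materials, C6-C9 forms and O5-C3 forms. C6-N8 drops to a double bond, and C9-C3 drops to a single bond. The oxygen therefore ends up on the carbon that carries the ester, and the cyano-bearing carbon ends up on the alkene carbon with the hydrogen. The new heterocycle shares C3 and C9 with the carbocycle, so the product is bicyclic, with both of these atoms now stereocentres. At the saddle point the reacting atoms O5, N8, C6, C9 and C3 make a ring of five atoms, and a carbonyl group is s-cis to the reacting double bond beside it.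

What I want to keep from this: how high is the barrier for this step, how much energy does ring closure release, and how do both numbers depend on the level that is named with them? All structures, saddle point and minima alike, were optimised once; every other level is a single point on them. Convention for everything below: the level is B3LYP-D3(BJ)/def2-SVP in the gas phase and the energies are given in electronic energy, unless something else is named; a barrier is counted from the separated molecules.

For the geometry's own level the result is a barrier of 9.0 kcal/mol in electronic energy above the separated molecules at B3LYP-D3(BJ)/def2-SVP in the gas phase. The step comes with a reaction energy in electronic energy between the separate, relaxed molecules of the two sides at B3LYP-D3(BJ)/def2-SVP in the gas phase that comes to -33.9 kcal/mol.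

Next, same functional name, other basis set. Here I get a barrier of 7.5 kcal/mol in electronic energy above the separated molecules at B3LYP-D3(BJ)/6-31G(d)//B3LYP-D3(BJ)/def2-SVP in the gas phase. Against the starting level, going from B3LYP-D3(BJ)/def2-SVP to B3LYP-D3(BJ)/6-31G(d)//B3LYP-D3(BJ)/def2-SVP, in electronic energy in the gas phase, lowers the barrier, counted from the separated molecules, by 1.6 kcal/mol. For the whole step there is a reaction energy in electronic energy between the separate, relaxed molecules of the two sides at B3LYP-D3(BJ)/6-31G(d)//B3LYP-D3(BJ)/def2-SVP in the gas phase that comes to -37.7 kcal/mol.

Then the range-separated one, on the basis set of the geometries. The single points yield a barrier of 12.7 kcal/mol in electronic energy above the separated molecules at ωB97X-D/def2-SVP//B3LYP-D3(BJ)/def2-SVP in the gas phase. As a shift, going from B3LYP-D3(BJ)/def2-SVP to ωB97X-D/def2-SVP//B3LYP-D3(BJ)/def2-SVP, in electronic energy in the gas phase, raises the barrier, counted from the separated molecules, by 3.6 kcal/mol. Its value for the overall change is a reaction energy in electronic energy between the separate, relaxed molecules of the two sides at ωB97X-D/def2-SVP//B3LYP-D3(BJ)/def2-SVP in the gas phase that comes to -41.9 kcal/mol.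

Finally the level where both names differ. The calculation finds a barrier of 14.0 kcal/mol in electronic energy above the separated molecules at M06-2X/6-311+G(d,p)//B3LYP-D3(BJ)/def2-SVP in the gas phase. Set beside the geometry's own level, going from B3LYP-D3(BJ)/def2-SVP to M06-2X/6-311+G(d,p)//B3LYP-D3(BJ)/def2-SVP, in electronic energy in the gas phase, raises the barrier, counted from the separated molecules, by 4.9 kcal/mol. The matching entry for the step as a whole is a reaction energy in electronic energy between the separate, relaxed molecules of the two sides at M06-2X/6-311+G(d,p)//B3LYP-D3(BJ)/def2-SVP in the gas phase that comes to -43.0 kcal/mol.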